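In `CC(=O)c1ccc([C-:3]([CH:7]=[CH2:5])[N+:2]#[C:8]C)cc1>>CC(=O)c1ccc([C:3]2=[CH:7][CH2:5][C:8](C)=[N:2]2)cc1` no bond breaks outright, and the one bond to be made is C8-C5, which joins the two ends of the chain C8, N2, C3, C7, C5. The reactant has an open chain with two formal charges on adjacent atoms: a negative charge on C3 and a positive charge on N2. Three groups surround C3: N2, the vinyl group through its inner carbon C7, and a benzene ring that carries an acetyl group in the para position. N2 is triply bonded to C8, and C8 bears a methyl group. C7 bears one hydrogen and is doubly bonded to C5, the methylene end of the vinyl group. In the same step, C7-C5 drops to a single bond, C3-C7 rises to a double bond, and C8-N2 goes from a triple to a double bond. The product carries no formal charges and contains a new ring of five atoms, with one carbon-nitrogen and one carbon-carbon double bond in it. The methylene carbon C5 now links C7 to C8. For this reaction's class there is a card (the numbers of one class's reactions, counted together), made from 42 reactions that we computed ourselves; as drawn, each is a 1,5-electrocyclisation of a C-vinyl nitrile ylide; they all start from a C-vinyl nitrile ylide with methyl on the nitrile carbon and a second group on the carbanion carbon. The level is ωB97M-V/def2-TZVP//B3LYP-D3(BJ)/def2-SVP in the gas phase, the energies are electronic, and a barrier counts from the minimum at the reactant end of the path. From 7.8 kcal/mol to 9.3 kcal/mol run the middle eight tenths of the card's barriers; the median of all is 8.9 kcal/mol. As an estimate for a member left out, the median of the others has a mean absolute error of 0.4 kcal/mol; for 98% of the members it lies within two kcal/mol. Left out in its turn, this reaction is given 8.9 kcal/mol. The calculation on this reaction itself puts the barrier at 9.0 kcal/mol. This barrier lies inside the span in which eight of ten of the card's barriers lie. At 0.1 kcal/mol too low, the estimate's miss is smaller than the card's mean error of 0.4 kcal/mol. At the saddle point, C8-C5: between 2.41 Å and 2.47 Å in eight of ten of the card's reactions, 2.43 Å by the card's estimate, 2.42 Å in the calculation.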